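The bonds to be made and broken in this step carry their atom labels in the reaction as drawn: `[Cl:9][C:6][Cl:4].COc1cccc(C(C)(C)[C:3]#[CH:1])c1>>COc1cccc(C(C)(C)[C:3]2=[CH:1][C@:6]2([Cl:9])[Cl:4])c1`. As drawn, from left to right, this step is an addition of a singlet carbene to an alkyne (a cyclopropene forms). Two bonds form, C6-C1 and C6-C3, and the drawing shows no bond that breaks. C6 is the carbene carbon of `[Cl:9][C:6][Cl:4]`, dichlorocarbene, a neutral molecule in which this carbon bears the two chlorine atoms Cl9 and Cl4 and has no further bond. The other molecule on the left, `[CH:1]#[C:3]C(C)(C)c1cccc(OC)c1`, is a terminal alkyne. Its end carbon, C1, bears a hydrogen atom. Its inner carbon, C3, bears a quaternary carbon with two methyl groups and a phenyl ring, and that ring has a methoxy group in the meta position to the quaternary carbon. The right side holds one molecule, `COc1cccc(C(C)(C)[C:3]2=[CH:1][C:6]2([Cl:9])[Cl:4])c1`, whose carbon skeleton contains a three-membered ring. In this molecule C6 has four bonds, and C1-C3, drawn as a triple bond on the left, is drawn as a double bond. Throughout this class two molecules become one; energies, geometries and harmonic frequencies alike come from B3LYP-D3(BJ)/def2-SVP, gas phase; the two reaction energies told here are taken between the separate, relaxed molecules of the two sides, as the product side's energy less the reactant side's. This step's reaction energy: -75.9 kcal/mol in electronic energy, -72.2 kcal/mol with zero-point energy; the correction is +3.7 kcal/mol. Every vibration keeps some energy even at absolute zero, its zero-point energy; two molecules end as one, so free motion has turned into further vibrations, and the product side holds more zero-point energy. Over all 22,029 computed steps in which two molecules become one, whatever their class, none larger than 28 non-hydrogen atoms, the median correction is +4.5 kcal/mol, four in five from +3.4 kcal/mol to +5.6 kcal/mol; where no class is known, add 4.5 kcal/mol to the electronic reaction energy and keep a margin of 1.1 kcal/mol. That count is mostly of cycloadditions, though, and a whole class of any kind can lie outside its margin. Narrowed to this class (239 counted steps) the median correction is +3.7 kcal/mol and four in five fall between +3.4 kcal/mol and +3.9 kcal/mol; this step's own correction lies inside that range. On a further step of the class the estimate of the reaction energy with zero-point energy is its electronic reaction energy plus 3.7 kcal/mol, give or take 0.3 kcal/mol (how far that range reaches from its median); it is the correction's spread that the margin measures: how accurate the reaction energy is at this level is another matter. On this step, by the count of molecules alone, -75.9 kcal/mol plus 4.5 kcal/mol gives -71.4 kcal/mol, 0.8 kcal/mol from the computed -72.2 kcal/mol: inside the count's margin of 1.1 kcal/mol. The class's rule on this step: -75.9 kcal/mol plus 3.7 kcal/mol gives -72.2 kcal/mol, which is the computed value to the tenth; the nearer estimate is the class's. On the same geometries the more reliable ωB97M-V/def2-TZVP gives this step an electronic reaction energy of -69.0 kcal/mol.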